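What has to be known before anything else is what stands on the page, and that is this step: `C[N+:3](C)([CH2:6][CH3:8])[CH-:7][c:5]1cccc(Cl)c1>>[CH2:8]=[CH2:6].C[N:3](C)[CH2:7][c:5]1cccc(Cl)c1`.

The forecaster thought of C7 as an internal base that would take H8 from C8. It expected C6-N3 to break in the same motion. It reasoned that the ring would spread the negative charge of C7, and it thought the chlorine would draw electrons away as well. The forecaster concluded that C7 should be a fairly weak base. It argued that taking a hydrogen from an unactivated primary carbon should cost energy. It also reasoned that the ammonium end should be a good leaving group. The forecaster weighed these two pulls against each other to reach a figure for the barrier. For the geometry, it expected H8-C8 to stretch with H8 partly transferred. It expected C6-N3 to lengthen as N3 departed. The forecaster judged that neither bond would be near the end of its change, and it concluded that the transition state would be central.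

Each of those claims needs checking, and the first check is what the drawing itself fixes. N3 carries the formal positive charge and C7 the formal negative charge. C7 is bonded to N3 and to C5 of the chlorinated ring. N3 also bears two methyl groups and the ethyl group, whose carbons are C6 and C8, with H8 on C8. H8-C7 forms, H8-C8 breaks and C6-N3 breaks, while C8-C6 rises to a double bond.

The step drawn here, read from left to right, is an alpha',beta elimination of a free ammonium ylide over five centres, the ylide carbon taking the beta hydrogen, giving an alkene and a tertiary amine.

Is there one saddle between the two sides, and what moves in it? The saddle point has a single imaginary frequency of 382i cm-1. The path runs in one stage. Of the stretching of the three forming and breaking bonds in the imaginary mode, H8-C7 makes up 74%.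

Lengths can be tested one bond at a time, beginning with the bond that loses H8. The path opens with an H8-C8 distance of 1.10 Å at the reactant end of the path and comes to an H8-C8 distance of 1.22 Å at the transition state. The forecast of 1.35 Å for H8-C8 came out 0.13 Å too long.

The bond to nitrogen needs the same test. Here the path opens with a C6-N3 distance of 1.54 Å at the reactant end of the path and comes to a C6-N3 distance of 2.24 Å at the transition state. The forecast of 2.05 Å for C6-N3 came out 0.19 Å too short.

What of the bond that has to form? The optimised saddle point has an H8-C7 distance of 1.67 Å, and the path closes with an H8-C7 distance of 1.10 Å at the product end of the path.

Distances alone leave open how much of each change has happened, and that calls for a measure of bonding. By bond order is meant the Wiberg bond order in the IAO basis, by charge the IAO charge, at B3LYP-D3(BJ)/def2-SVP. For the two breaking bonds, the bond order of H8-C8 at the transition state, 0.67, is larger than that of C6-N3, 0.31. How much of the whole journey does each bond have behind it? In the calculation, H8-C7 has made 27% of its change in bond order at the transition state, H8-C8 has made 29% of its change in bond order and C6-N3 has made 66% of its change in bond order. The three forming and breaking bonds have made 41% of their change in bond order on average. The blind forecast that the transition state would be central holds: this is a central transition state.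

Which bonds move first along the way, and which keep company? Here along the path C6-N3 changes before H8-C8, and along the path H8-C8 and H8-C7 change together.

What happens to the two atoms that carry the formal charges? The path has -0.39 e on C7 at the reactant end of the path and -0.19 e on C7 at the transition state. For the nitrogen it has 0.09 e on N3 at the reactant end of the path and -0.06 e on N3 at the transition state.

One question remains, and it needs energies: how much does the step give back, and how high is the climb? The level is ωB97M-V/def2-TZVP//B3LYP-D3(BJ)/def2-SVP in the gas phase and the energies are given in electronic energy, unless something else is named; a barrier is counted from the reactant at its lowest located minimum. Across the step as a whole the calculation places a -26.9 kcal/mol reaction energy in electronic energy between the separate, relaxed molecules of the two sides at ωB97M-V/def2-TZVP//B3LYP-D3(BJ)/def2-SVP in the gas phase.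

And the climb to the saddle point, tried with more than one method? On the geometries optimised at B3LYP-D3(BJ)/def2-SVP, the saddle point's and those of the minima on both sides, the barrier in electronic energy above the reactant at its lowest located minimum in the gas phase comes to 9.8 kcal/mol at B3LYP-D3(BJ)/def2-SVP, 10.4 kcal/mol at B3LYP/6-31G(d), 10.3 kcal/mol at B3LYP-D3(BJ)/6-31G(d), 10.7 kcal/mol at B3LYP-D3(BJ)/def2-TZVP and 19.6 kcal/mol at ωB97M-V/def2-TZVP. The blind forecast of 25.0 kcal/mol for the barrier in electronic energy above the reactant at its lowest located minimum at ωB97M-V/def2-TZVP//B3LYP-D3(BJ)/def2-SVP in the gas phase came out 5.4 kcal/mol too high.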